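`C[Si:1](C)(C)[N:7](c1cccc(C#N)c1)[CH:5]=[O:9]`

The question is which bonds change in this step, what stands at its reacting atoms, and how its barrier comes out. Nitrogen N7 carries three groups: a trimethylsilyl group through Si1, a formyl group through C5, and an aryl ring. Si1 bears three methyl groups beside N7. C5 bears one hydrogen and a double bond to O9. The aryl ring is a benzene ring with a cyano group meta to N7. The step as drawn is `C[Si:1](C)(C)[N:7](c1cccc(C#N)c1)[CH:5]=[O:9]>>C[Si:1](C)(C)[O:9]/[CH:5]=[N:7]/c1cccc(C#N)c1`. The step drawn here, read from left to right, is a 1,3-shift of a silyl group from nitrogen to oxygen. The reactant is a neutral formamide, with no formal charge drawn on any atom. Its reacting atoms form the chain Si1, N7, C5, O9, which runs through three bonds. Four bonds change in this step. The new bond Si1-O9 forms and joins the two ends of that chain. Si1-N7 breaks. N7-C5 rises to a double bond, and C5-O9 drops to a single bond. In the product `C[Si:1](C)(C)[O:9]/[CH:5]=[N:7]/c1cccc(C#N)c1`, O9 bears the trimethylsilyl group and C5 bears a double bond to N7, which keeps its aryl ring. The cyano group stands apart from the chain: its carbon-nitrogen triple bond is drawn alike on both sides, as is every bond of the benzene ring. Reactant and product hold the same atoms, and one molecule stands on each side. On geometries from B3LYP-D3(BJ)/def2-SVP throughout: electronic energies in the gas phase, with barriers from the reactant at its lowest located minimum. -1.2 kcal/mol: by so much this step's barrier moves from M06-2X/def2-TZVP, 19.7 kcal/mol, to ωB97M-V/def2-TZVP, 18.5 kcal/mol. In its class, 92 steps computed alike, the same change comes to -1.3 kcal/mol in the median and to between -1.7 kcal/mol and -0.8 kcal/mol in eight of ten: this step lies inside that span. A next step of this class computed alike: its barrier at M06-2X/def2-TZVP plus the class's median, give or take 0.5 kcal/mol, is what to expect at ωB97M-V/def2-TZVP: it held in eight of ten or more of these steps. For this step too the sum came within the allowance: 18.4 kcal/mol, 0.1 kcal/mol from its barrier at ωB97M-V/def2-TZVP; with nothing added the two barriers lie 1.2 kcal/mol apart; this step is itself among the 92 steps counted.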